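Bonds to account for in `C[n:5]1[n:3][n:2][c:4](-c2c(F)c(F)c(F)c(F)c2F)[n:9]1>>C[N-:5][N+:9]#[C:4]c1c(F)c(F)c(F)c(F)c1F.[N:3]#[N:2]`: C4-N2 and N5-N3 break, and no pair of atoms that was apart gets joined. The step drawn here, read from left to right, is a loss of dinitrogen from a 2-substituted tetrazole to a nitrile imine.

Left side, one molecule: `C[n:5]1[n:3][n:2][c:4](-c2c(F)c(F)c(F)c(F)c2F)[n:9]1`, a five-membered ring of four nitrogens and one carbon. Keeping the labels straight, the ring runs N5, N3, N2, C4, N9 and back to N5. Right side, two molecules: the nitrile imine `C[N-:5][N+:9]#[C:4]c1c(F)c(F)c(F)c(F)c1F` and dinitrogen `[N:3]#[N:2]`. The two cuts lift N3 and N2 out of the ring as a pair, and that pair is the dinitrogen. What remains of the ring is an open chain running from N5 through N9 to C4.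

Writing the ring with alternating bonds, N3-N2 and C4-N9 are double on the left. On the right both are triple: N3-N2 in the dinitrogen, C4-N9 in the nitrile imine. The left side has no formal charges. In the nitrile imine, N9 carries a formal plus and N5 a formal minus, so the molecule is neutral overall.

Now the substituents at the reacting atoms. N5 bears a methyl group, and that is the substituent the class name refers to. C4 bears a pentafluorophenyl group, with its five fluorines on every free position of the benzene ring. N2, N3 and N9 carry no substituent on the left.

Energies, geometries and harmonic frequencies alike come from B3LYP-D3(BJ)/def2-SVP, gas phase; for both reaction energies the reactant side's energy is taken off the product side's: a difference between the separate, relaxed molecules of the two sides; in this class one molecule becomes two. The electronic reaction energy of this step, 23.5 kcal/mol, becomes 18.4 kcal/mol with zero-point energy: the correction amounts to -5.1 kcal/mol. Zero-point energy is what vibrations hold even at absolute zero; two molecules made from one have fewer vibrations together than the one had. Over 8,144 computed steps of every class in which one molecule becomes two (up to 24 non-hydrogen atoms), around a median of -3.8 kcal/mol, four in five of the corrections lie from -5.0 kcal/mol to -2.4 kcal/mol; so a step of no known class is estimated by its electronic reaction energy less 3.8 kcal/mol, with 1.4 kcal/mol as the margin. The 274 steps counted for this class have their median correction at -5.2 kcal/mol, and four in five of the corrections lie between -5.4 kcal/mol and -4.8 kcal/mol; this step lies inside that range. The finer rule puts the reaction energy with zero-point energy of a further step of the class at its electronic reaction energy less 5.2 kcal/mol, margin 0.4 kcal/mol, as far as that range reaches from the median; the two margins come from how far the corrections scatter; the error of the level itself is in neither. For this step the coarser estimate is 19.7 kcal/mol, the computed value 18.4 kcal/mol: 1.3 kcal/mol away, inside the coarser rule's margin of 1.4 kcal/mol. With the class known, 23.5 kcal/mol less 5.2 kcal/mol comes to 18.3 kcal/mol, which leaves 0.1 kcal/mol to the computed 18.4 kcal/mol, inside the class's margin of 0.4 kcal/mol; of the two the class's rule lands nearer.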